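Here is the problem as we set it on the board. Take the step `[H]/N=[CH:4]\[C:2](N)=N\[H].C[NH:7]C>>[H]/N=[C:2](\N)[N:7](C)C.N=[CH2:4]`. How high is the barrier, and what is the reaction energy? Bond orders (Wiberg, IAO basis) and IAO charges are ours, at B3LYP-D3(BJ)/def2-SVP on the geometries of the RGD1 data set. The saddle point and the energies are that set's own: electronic energies at B3LYP-D3/TZVP in the gas phase, each side as the set optimised it, each molecule on its own. The set assigned the saddle point to this reaction with a trained classifier, and it reports no path followed from it at a DFT level.

We begin with the drawn structures. The amine `C[NH:7]C` carries H7 on N7. In `[H]/N=[CH:4]\[C:2](N)=N\[H]` the amidine carbon C2 is bonded to the imine carbon C4. Between the two sides, N7-C2 forms and H7-C4 forms, while N7-H7 breaks and C2-C4 breaks. The products are `[H]/N=C(\N)N(C)C` and `C=N`. The reacting atoms form a ring of four atoms at the transition state.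

What would one say from the structures alone? The forecaster reasoned that a four-membered arrangement gives poor overlap and should be costly in the gas phase. It thought that C2, bearing two nitrogens, would be electrophilic enough for the amine nitrogen to bond early. The forecaster argued that this, and a departing fragment that would become a neutral imine, should soften the cost. It expected N7-C2 to be like a stretched single bond, and it expected C2-C4 to be elongated but not severed.

Now we look at the ring itself. The optimised saddle point has an N7-C2 distance of 1.53 Å at the transition state and a C2-C4 distance of 2.48 Å. On the new bond to nitrogen: the forecast of 1.75 Å for N7-C2 was 0.22 Å too long. The forecast of 2.05 Å for C2-C4 was 0.43 Å too short. In bond orders, the bond order of N7-C2 at the transition state, 0.83, is larger than that of H7-C4, 0.12, and the bond order of C2-C4 at the transition state, 0.20, is smaller than that of N7-H7, 0.72.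

Next, the height. The calculation gives a 66.8 kcal/mol barrier above the separate reactants. As for that energy, the blind forecast of 42.0 kcal/mol for the barrier was 24.8 kcal/mol too low. Beside it stands a reaction energy of -0.4 kcal/mol. The way back has a 67.2 kcal/mol reverse barrier above the separate products.

In short: a barrier of 66.8 kcal/mol above the separate reactants at B3LYP-D3/TZVP; a reaction energy of -0.4 kcal/mol at B3LYP-D3/TZVP.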